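`CO[c:3]1[cH:8][cH:5]c(=O)o[cH:9]1.C[C:2]#[C:7]C(F)(F)F>>CO[C:3]1=[CH:8][C@H:5]2C(=O)O[C@@H:9]1[C:7](C(F)(F)F)=[C:2]2C`

`CO[c:3]1[cH:8][cH:5]c(=O)o[cH:9]1.CO[C:7]#[C:2]C>>CO[C:3]1=[CH:8][C@@H:5]2C(=O)O[C@H:9]1[C:7](OC)=[C:2]2C`

The two reactions drawn here belong to one class: read from left to right, each is a Diels-Alder reaction of a 2-pyrone with an alkyne.

Same in both: the pyrone, a six-membered ring with one ring oxygen, a carbonyl carbon beside that oxygen, and a methoxy group on the ring. Labels on it: C3 carries that methoxy group, C8 and C5 are the next two ring carbons running toward the carbonyl carbon, and C9 sits between C3 and the ring oxygen. Also the same: the partner is an alkyne, C2 triple-bonded to C7, with a methyl group on C2. Two bonds form, C5-C2 and C9-C7, and none breaks. C5-C8 and C3-C9 drop to single bonds, C8-C3 rises to a double bond, and C2-C7 drops to a double bond.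

The one change is the group on C7, an atom that gains a bond: the trifluoromethyl member has a trifluoromethyl group there, joined through its carbon, and the methoxy member has a methoxy group, joined through its oxygen. Note to self: that group on C7 is separate from the methoxy group on C3, which both members carry.

Each product is a bridged bicycle with C5 and C9 as bridgeheads, linked by three two-atom bridges: C8 and C3 with their double bond, C2 and C7 with theirs, and the carbonyl carbon with the oxygen. The varied group stays on C7, next to C9.

Every barrier below is an electronic energy in the gas phase; both members' barriers are counted from the separated molecules; the geometries come from B3LYP-D3(BJ)/def2-SVP for both levels; which barrier is the lower is said only for gaps over 1.0 kcal/mol.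

For the trifluoromethyl member the barrier at B3LYP-D3(BJ)/def2-SVP is 13.3 kcal/mol, for the methoxy member it is 14.2 kcal/mol, a gap of 0.9 kcal/mol: too close to call.

At ωB97M-V/def2-TZVP, the trifluoromethyl member has a barrier of 18.7 kcal/mol and the methoxy member one of 22.9 kcal/mol; the trifluoromethyl member's is the lower by 4.2 kcal/mol.

From B3LYP-D3(BJ)/def2-SVP to ωB97M-V/def2-TZVP the trifluoromethyl member's barrier moves by +5.4 kcal/mol and the methoxy member's by +8.7 kcal/mol; the gap between the two, counted as the methoxy member's barrier less the trifluoromethyl member's, changes from +0.9 kcal/mol to +4.2 kcal/mol, by 3.3 kcal/mol.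

Over 533 counted pairs, made of 315 reactions of this class, by size, the median move is 4.6 kcal/mol for a barrier and 0.6 kcal/mol for a gap, and eight gaps of ten move by 1.4 kcal/mol or less; of the 344 pairs whose gap is called at B3LYP-D3(BJ)/def2-SVP, the order at ωB97M-V/def2-TZVP is the same in 251, the reverse in 14 and too close to call in 79; this pair is one of those counted.

With a further pair of the class in view, what the gap is at B3LYP-D3(BJ)/def2-SVP serves as the estimate at ωB97M-V/def2-TZVP, and eight of ten stay within 1.4 kcal/mol of that; a barrier by itself moves by 4.6 kcal/mol in the median, at least twice as far as a gap (0.6 kcal/mol); these numbers are on the change of level alone, not on how true either level is.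

Here the gap moves by 3.3 kcal/mol, which is beyond the allowance of 1.4 kcal/mol; and an order that cannot be called at B3LYP-D3(BJ)/def2-SVP is called at ωB97M-V/def2-TZVP: the lower barrier is the trifluoromethyl member's.

How often such an estimate holds was counted on some computed cases of the class; for further cases it may hold less often.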